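How high is the barrier of this step, when I keep meeting several numbers for one and the same saddle point?

Start with the bonds in `C[C@H:9](c1ncco1)[OH:3].C1C[C:1](=[O:6])C1>>C[C:9](c1ncco1)=[O:3].C1C[CH:1]([OH:6])C1`: H9-C1 and H3-O6 form, and H9-C9 and O3-H3 break. C9-O3 rises to a double bond, and C1-O6 drops to a single bond. As drawn, from left to right, this step is an uncatalysed transfer of two hydrogens from an alcohol to a carbonyl group. The alcohol carries a methyl group and a five-membered ring with one nitrogen and one oxygen in it, and the carbonyl group belongs to a four-membered ring. H9 and H3 both leave the alcohol, and both arrive on the carbonyl group of the partner.

Your question concerns the saddle point of this step, and three things are open. How high does it stand? What becomes of its height as one kind of energy gives way to the next? And from which starting point is it counted?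

To begin, what follows is electronic energy at ωB97M-V/def2-TZVP on geometries from B3LYP-D3(BJ)/def2-SVP in the gas phase, with each barrier counted from the separated molecules, wherever nothing else is named. For the transfer as drawn, the calculation finds a barrier of 31.1 kcal/mol at ωB97M-V/def2-TZVP//B3LYP-D3(BJ)/def2-SVP in the gas phase, in electronic energy, above the separated molecules. Hold on to this number while we go through the kinds of energy one at a time.

The zero-point correction comes next, and with it the step shows a barrier of 28.5 kcal/mol at ωB97M-V/def2-TZVP//B3LYP-D3(BJ)/def2-SVP in the gas phase, in electronic energy with zero-point energy, above the separated molecules. Enthalpy is the following rung, and there the step shows a barrier of 27.7 kcal/mol at ωB97M-V/def2-TZVP//B3LYP-D3(BJ)/def2-SVP in the gas phase, in enthalpy, above the separated molecules. Free energy comes after that, with a barrier of 41.8 kcal/mol at ωB97M-V/def2-TZVP//B3LYP-D3(BJ)/def2-SVP in the gas phase, in free energy (harmonic, 1 atm), above the separated molecules.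

The treatment of low modes after Grimme gives each vibration an entropy between that of a harmonic oscillator and that of a free rotor, the softer the vibration the closer to the rotor, and it leaves zero-point energy and enthalpy harmonic. With those low modes the step has a barrier of 42.0 kcal/mol at ωB97M-V/def2-TZVP//B3LYP-D3(BJ)/def2-SVP in the gas phase, in free energy (low modes after Grimme, 1 atm), above the separated molecules.

The standard state is the next thing to change. The harmonic treatment then gives a barrier of 40.0 kcal/mol at ωB97M-V/def2-TZVP//B3LYP-D3(BJ)/def2-SVP in the gas phase, in free energy (harmonic, 1 M), above the separated molecules. The low-mode treatment in that same standard state gives a barrier of 40.1 kcal/mol at ωB97M-V/def2-TZVP//B3LYP-D3(BJ)/def2-SVP in the gas phase, in free energy (low modes after Grimme, 1 M), above the separated molecules.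

Each barrier so far is counted from the separated molecules. The two molecules can also meet in a complex, and the count can start there. From there the path shows a barrier of 39.6 kcal/mol at ωB97M-V/def2-TZVP//B3LYP-D3(BJ)/def2-SVP in the gas phase, in electronic energy, above the complex of the two partners. The same zero carries a barrier of 36.6 kcal/mol at ωB97M-V/def2-TZVP//B3LYP-D3(BJ)/def2-SVP in the gas phase, in free energy (low modes after Grimme, 1 M), above the complex of the two partners.

How far apart do the two zeros stand? Counted from the complex of the two partners the barrier in electronic energy at B3LYP-D3(BJ)/def2-SVP in the gas phase is 11.7 kcal/mol higher than counted from the separated molecules. One caution: in a basis of this size each partner borrows the other's basis functions once the two are close, which lowers the complex and the transition state by a few kcal/mol against the separated molecules (basis-set superposition).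

Where does the step lead? On the right of the arrow, O3 is the carbonyl oxygen on C9, and C1 now carries the former H9 and O6, with the former H3 on O6. The path has a reaction energy of 3.5 kcal/mol at B3LYP-D3(BJ)/def2-SVP in the gas phase, in electronic energy, between the minima at the two ends of the path. The step has a reaction energy of 4.8 kcal/mol at ωB97M-V/def2-TZVP//B3LYP-D3(BJ)/def2-SVP in the gas phase, in electronic energy, between the minima at the two ends of the path.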